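A: Start with what the forecaster could see. It had the drawn structures, `[H]/N=[C:6](\N)[C:9](=[O:2])[N:5](C)O` going to `[C-]#[O+]` and `[H]/N=C(\N)N(C)O`, the list of bonds that change, the method and the medium. It had no energy, no length and no bond order.

B: And the bonds, as drawn?

A: C9 is the carbonyl carbon, bonded to the amidine carbon C6 on one side and to N5 on the other. N5 bears a methyl group and a hydroxyl group. C9-C6 breaks, N5-C9 breaks, and N5-C6 forms, so C9 leaves with O2 as carbon monoxide.

B: How did the forecaster get from there to a barrier?

A: The forecaster reasoned that two bonds to the carbonyl carbon must be given up while only one new bond is gained. It thought that the amide-type bond to nitrogen would be costly to stretch. It reasoned that the hydroxyl group would make the nitrogen a weaker helper than a plain amide nitrogen. From this it expected a demanding step.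

B: And the geometry?

A: The forecaster judged the carbon-carbon bond to be the weaker of the two breaking bonds, so it expected that one to be stretched further. The bond from nitrogen to the carbonyl carbon was expected to be lengthened too, though by a smaller amount. The forecaster assumed that both would be largely severed at the saddle point, so it expected a late transition state.

B: Then the optimised structures. Where does the carbon-carbon bond stand?

A: The calculation has C9-C6 measuring 1.53 Å at the reactant end of the path and C9-C6 measuring 1.60 Å at the transition state. On that distance, the forecast of 2.10 Å for C9-C6 came out 0.50 Å too long.

B: Now the bond to nitrogen.

A: The optimised geometries show N5-C9 measuring 1.35 Å at the reactant end of the path and N5-C9 measuring 1.67 Å at the transition state. The forecast of 1.82 Å for N5-C9 came out 0.15 Å too long, which counts as a hit. But the guess that C9-C6 would be stretched further than N5-C9 does not hold.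

B: And the new bond?

A: In the computed structures one finds N5-C6 measuring 1.60 Å and N5-C6 measuring 1.40 Å at the product end of the path. The three atoms C6, C9 and N5 form a ring at the saddle point, with O2 outside it.

B: Lengths alone do not say how far each bond has come. What do the bond orders give?

A: A word on definitions: charges are IAO charges and bond orders are Wiberg bond orders in the IAO basis, at B3LYP-D3(BJ)/def2-SVP. By that measure, C9-C6 has made 22% of its change in bond order at the transition state, while N5-C9 has made 51% of its change in bond order.

B: How do the two breaking bonds compare directly?

A: The bond order of C9-C6 at the transition state, 0.73, is larger than that of N5-C9, 0.63. At the transition state, N5-C9 is further along than C9-C6.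

B: And N5-C6?

A: N5-C6 has made 66% of its change in bond order at the transition state, and at the transition state, C9-C6 is less advanced than N5-C6.

B: Does charge shift on the carbonyl carbon?

A: The analysis shows C9 with a charge of 0.34 e at the reactant end of the path and C9 with a charge of 0.28 e at the transition state.

B: What about the position of the saddle point along the path?

A: On average the three forming and breaking bonds stand at 46% of their change in bond order. As to its place, the blind forecast that the transition state would be late does not hold: the saddle point is central.

B: That leaves the energies. What is the convention?

A: It is this: unless something else is named, an energy here is an electronic energy at M06-2X/def2-TZVP on geometries from B3LYP-D3(BJ)/def2-SVP in the gas phase, and a barrier is counted from the minimum at the reactant end of the path. The two ends of the path are separated by a reaction energy in electronic energy between the minima at the two ends of the path at M06-2X/def2-TZVP//B3LYP-D3(BJ)/def2-SVP in the gas phase that comes to 16.3 kcal/mol.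

B: How high is the climb?

A: The extrusion of carbon monoxide has an 87.2 kcal/mol barrier in electronic energy above the minimum at the reactant end of the path at M06-2X/def2-TZVP//B3LYP-D3(BJ)/def2-SVP in the gas phase. The blind forecast of 54.0 kcal/mol for the barrier in electronic energy above the minimum at the reactant end of the path at M06-2X/def2-TZVP//B3LYP-D3(BJ)/def2-SVP in the gas phase came out 33.2 kcal/mol too low.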